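Which groups sit on the reacting atoms? You can read them off the reaction as drawn: `CC(=O)[N-:7][N+:8](C)=[CH2:1].C1CC1[C:6]#[CH:4]>>CC(=O)[N:7]1[N:8](C)[CH2:1][C:6](C2CC2)=[CH:4]1`. As drawn, from left to right, this step is a 1,3-dipolar cycloaddition of an azomethine imine to an alkyne. In the azomethine imine `[CH2:1]=[N+:8](C)[N-:7]C(C)=O`, N7 carries the negative formal charge and an acetyl group, while N8 carries the positive formal charge and a methyl group. N8 is double-bonded to C1, a methylene end with two hydrogens. In the alkyne `[CH:4]#[C:6]C1CC1`, C6 bears a cyclopropyl group and C4 bears one hydrogen. What changes between these atoms? Two bonds form: C1-C6 joins the methylene end to the carbon with the cyclopropyl group, and N7-C4 joins the nitrogen with the acetyl group to the carbon with the hydrogen. C1-N8 drops to a single bond. C6-C4 is a triple bond in the alkyne and a double bond in the product. Where do you end up? The product `CC(=O)[N:7]1[CH:4]=[C:6](C2CC2)[CH2:1][N:8]1C` holds a five-membered ring of N7, N8, C1, C6 and C4, and it carries neither formal charge. The level is B3LYP-D3(BJ)/def2-SVP throughout, and the kind of energy is electronic; a barrier is counted from the separated molecules; the structures are the gas-phase ones throughout, and a solvent model is laid on them in single-point calculations. In the gas phase this step's barrier is 9.3 kcal/mol; in a conductor-like polarizable continuum model of toluene it is 10.7 kcal/mol, and the shift is +1.4 kcal/mol. Looking at all 187 counted steps of this class, this change of medium moves the barrier by +1.7 kcal/mol in the median; +1.0 kcal/mol to +3.0 kcal/mol covers eight of ten steps; this step is one of the counted; it lies within that span. For a further step that belongs to this class, add 1.7 kcal/mol to the value in the gas phase, and the result estimates that step's barrier in the conductor-like model of toluene; the margin on that is 1.3 kcal/mol, the farthest that the span runs from its median; the margin speaks of the shift alone and leaves open whether the continuum model is right; the margin of this class is larger than half of its median shift (1.3 kcal/mol against 1.7 kcal/mol): in eight of ten counted steps the barrier shifts the same way, by +1.0 kcal/mol at one end and +3.0 kcal/mol at the other. For the step at hand, 9.3 kcal/mol plus 1.7 kcal/mol gives 11.0 kcal/mol, beside 10.7 kcal/mol computed in the conductor-like model of toluene, a distance of 0.3 kcal/mol, inside the margin; had nothing been added, 1.4 kcal/mol would lie between the two.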